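Anyone planning this step starts by counting bonds in `CO[c:5]1[cH:4][cH:2]o[cH:8]1.C1COC(C[CH:1]=[O:6])O1>>CO[C:5]1=[CH:4][C@@H:2]2O[C@H:8]1[C@@H:1](CC1OCCO1)[O:6]2`. Two bonds form, C8-C1 and C2-O6, and none breaks outright. C1-O6 drops to a single bond, and in the furan ring C8-C5 and C4-C2 each drop to a single bond, while C5-C4 rises to a double bond. The methoxy group stays on C5, and the aldehyde carbon C1 keeps its side chain with the five-membered acetal ring. The step drawn here, read from left to right, is a hetero-Diels-Alder reaction of a diene with a heterodienophile.

The two new bonds give a bridged product: C2 and C8, the two carbons next to the furan oxygen, become linked through C1 and O6. In the calculation the saddle point and the minima on both sides were optimised at B3LYP-D3(BJ)/def2-SVP, and the other two levels named below are single points on those geometries. At the saddle point the reacting atoms form a ring of six atoms, and the transition state is exo. How high is the barrier at each level, and how far apart do the levels lie? What does each level give for the step as a whole? Here the level is B3LYP-D3(BJ)/def2-SVP in the gas phase, energies are told in electronic energy and a barrier is measured from the separated molecules, save where something else is named.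

The optimised saddle point stands at a 16.8 kcal/mol barrier at B3LYP-D3(BJ)/def2-SVP in the gas phase, in electronic energy, above the separated molecules. Next comes a 15.7 kcal/mol barrier at B3LYP-D3(BJ)/6-31G(d)//B3LYP-D3(BJ)/def2-SVP in the gas phase, in electronic energy, above the separated molecules. The third level brings a 17.0 kcal/mol barrier at M06-2X/6-31G(d)//B3LYP-D3(BJ)/def2-SVP in the gas phase, in electronic energy, above the separated molecules.

Now the step as a whole, product against starting molecules. The calculation has a -2.8 kcal/mol reaction energy at B3LYP-D3(BJ)/def2-SVP in the gas phase, in electronic energy, between the separate, relaxed molecules of the two sides. Next comes a -4.8 kcal/mol reaction energy at B3LYP-D3(BJ)/6-31G(d)//B3LYP-D3(BJ)/def2-SVP in the gas phase, in electronic energy, between the separate, relaxed molecules of the two sides. The third level brings a -9.9 kcal/mol reaction energy at M06-2X/6-31G(d)//B3LYP-D3(BJ)/def2-SVP in the gas phase, in electronic energy, between the separate, relaxed molecules of the two sides.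

Back to the barrier, with each single point set against the level of the geometries. For the first of them, going from B3LYP-D3(BJ)/def2-SVP to B3LYP-D3(BJ)/6-31G(d)//B3LYP-D3(BJ)/def2-SVP, in electronic energy in the gas phase, lowers the barrier, counted from the separated molecules, by 1.1 kcal/mol. For the second, going from B3LYP-D3(BJ)/def2-SVP to M06-2X/6-31G(d)//B3LYP-D3(BJ)/def2-SVP, in electronic energy in the gas phase, moves the barrier, counted from the separated molecules, by 0.2 kcal/mol: the two values count as about the same.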